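The question: in the step `C[C:1](C)=[S+:5][O-:4].CC(C)C[C:9]#[CH:6]>>CC(C)C[C:9]1=[CH:6][O:4][S:5][C:1]1(C)C`, how high is the barrier, how long are C1-C9 and O4-C6 at the transition state, and how far along is that transition state?

On first sight of the structures the forecaster pictured C1 and O4 as the two ends of the sulfine closing in one transition state onto the two carbons of the triple bond. The step drawn here, read from left to right, is a 1,3-dipolar cycloaddition of a sulfine (a thiocarbonyl oxide) to an alkyne. Partner A is `C[C:1](C)=[S+:5][O-:4]`, which bears C1, O4 and S5, and partner B is `[CH:6]#[C:9]CC(C)C`, which bears C6 and C9.

The drawing settles the bonds. In partner A, C1 is double-bonded to S5, S5 bears the formal positive charge and O4 bears the formal negative one. In partner B, a triple bond joins C9 and C6. Two bonds form, C1-C9 and O4-C6. C1-S5 drops to a single bond, and C9-C6 drops to a double bond. The product is a ring of five atoms with S5 next to O4.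

The substituents come next. C1 carries two methyl groups, C9 carries the isobutyl chain and C6 carries only a hydrogen. The forecaster reasoned that the groups at both ends of C1-C9 would hold that bond back. It reasoned that the small oxygen and the bare terminal carbon would let O4-C6 run further. It expected C1-C9 to be distinctly longer than O4-C6 at the transition state.

For the barrier, the forecaster reasoned that an alkyne with only an alkyl group would bring no strong electronic bias to lower the gap between the frontier orbitals. It expected the two methyl groups on C1 to add a penalty. It judged the sulfine reactive and the reaction strongly exothermic, so the transition state should not be late. The forecaster judged that these points would balance in one figure for the barrier, and it expected a transition state that would be central.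

Now the calculation. The path runs in one stage. The optimised transition state has a single imaginary frequency of 460i cm-1. For the new carbon-carbon bond, the structure shows C1-C9 at 2.30 Å at the transition state, and the forecast of 2.45 Å for C1-C9 is 0.15 Å longer than the calculated value and counts as a hit. On the oxygen side stands O4-C6 at 2.06 Å; the forecast of 2.05 Å for O4-C6 is 0.01 Å shorter than the calculated value and counts as a hit. The finished ring has C1-C9 at 1.53 Å at the product end of the path and O4-C6 at 1.36 Å.

The bonding comes next. Charges are IAO charges and bond orders are Wiberg bond orders in the IAO basis, at B3LYP-D3(BJ)/def2-SVP. The two new bonds stand at a bond order of 0.32 for C1-C9 at the transition state and a bond order of 0.34 for O4-C6. For the bonds already present in the partners, the transition state has a bond order of 1.30 for C1-S5, a bond order of 2.45 for C9-C6 and a bond order of 1.13 for S5-O4. C1-C9 has covered 32% of the way to its product bond order, and O4-C6 has covered 30% of the way to its product bond order. At the transition state, C1-C9 and O4-C6 are about equally far along. Of the stretching of the two forming bonds in the imaginary mode, C1-C9 makes up 51%, and of the stretching of the two forming bonds in the imaginary mode, O4-C6 makes up 49%. The two forming bonds have made 31% of their change in bond order on average at the transition state. As to the look of the transition state, the blind forecast that the transition state would be central does not hold: this is an early transition state.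

The atoms at the two new bonds can be read in pairs. For O4, the calculation sets a charge of -0.80 e on O4 at the reactant end of the path beside a charge of -0.69 e on O4 at the transition state. C6 shows a charge of -0.25 e on C6 at the reactant end of the path and a charge of -0.14 e on C6 at the transition state. C1 has a charge of -0.17 e on C1 at the reactant end of the path and a charge of -0.10 e on C1 at the transition state. C9 has a charge of -0.05 e on C9 at the reactant end of the path and a charge of -0.09 e on C9 at the transition state.

What remains is the energy. Barriers are counted from the separated molecules; unless something else is named they are given in electronic energy, in the gas phase, at ωB97M-V/def2-TZVP//B3LYP-D3(BJ)/def2-SVP. Across the frontier orbitals, the gap from the HOMO of partner A to the LUMO of partner B at B3LYP-D3(BJ)/def2-SVP, 7.4 eV, is larger than the gap from the HOMO of partner B to the LUMO of partner A at B3LYP-D3(BJ)/def2-SVP, 5.5 eV. Over the whole step the calculation has a reaction energy of -44.9 kcal/mol in electronic energy between the separate, relaxed molecules of the two sides at ωB97M-V/def2-TZVP//B3LYP-D3(BJ)/def2-SVP in the gas phase. On the cost of reaching the transition state, the electronic distortion energy of partner B at B3LYP-D3(BJ)/def2-SVP in the gas phase, 11.1 kcal/mol, is smaller than that of partner A, 15.8 kcal/mol. Set against that cost is an electronic interaction energy of -11.0 kcal/mol between the two distorted partners at the transition state at B3LYP-D3(BJ)/def2-SVP in the gas phase. The 15.8 kcal/mol of electronic energy to distort partner A, the 11.1 kcal/mol of electronic energy to distort partner B and the electronic interaction energy of -11.0 kcal/mol between them add up to the barrier of 15.9 kcal/mol in electronic energy above the separated molecules at B3LYP-D3(BJ)/def2-SVP in the gas phase. The climb comes out as a barrier in electronic energy above the separated molecules at ωB97M-V/def2-TZVP//B3LYP-D3(BJ)/def2-SVP in the gas phase that comes to 25.8 kcal/mol. The blind forecast of 24.0 kcal/mol for the barrier in electronic energy above the separated molecules at ωB97M-V/def2-TZVP//B3LYP-D3(BJ)/def2-SVP in the gas phase lies 1.8 kcal/mol under the calculated value and counts as a hit.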